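Which bonds change when this ring sheds carbon monoxide, and how high is the barrier for that step?

Two bonds have to break in `CC(=O)N(C)c1cccc([C:3]2=[CH:2][C:1](=[O:10])[C:6](=[O:5])[O:4]2)c1>>CC(=O)N(C)c1cccc([C:3]([CH:2]=[C:1]=[O:10])=[O:4])c1.[C-:6]#[O+:5]`: O4-C6 and C6-C1. No pair of atoms that starts unbonded ends up bonded. What has to be made is extra bond order between atoms that are already joined.

Start with the reactant. The five-membered ring holds four carbons and one oxygen, and counting round it gives C3, C2, C1, C6 and O4. O4 is joined to C3 and to C6. C3 carries a double bond to C2, and C2 bears the one ring hydrogen and is joined to C1. C1 carries the carbonyl oxygen O10, and C6 carries the carbonyl oxygen O5. C1 and C6 are neighbours, so the two carbonyl groups stand side by side in the ring. Outside the ring, C3 bears a benzene ring, and the position meta to that link carries a nitrogen with a methyl group and an acetyl group. None of the atoms of that side chain appears among the bonds that change.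

Now do the bookkeeping. C6 leaves with O5 alone, and C6-O5 becomes the triple bond of carbon monoxide. O4 stays on C3, and O4-C3 rises to a double bond. C2-C3 drops to a single bond, and C1-C2 rises to a double bond. C1-O10 is drawn double on both sides, so C1 ends as the middle carbon of a ketene, with double bonds to C2 and O10. The open chain `CC(=O)N(C)c1cccc([C:3](=[O:4])[CH:2]=[C:1]=[O:10])c1` is thus a ketone at C3 and a ketene at C1. All of these changes belong to the same step, and what remains is the height of its saddle point.

Energies are electronic, at B3LYP-D3(BJ)/def2-SVP; the barrier is counted from the minimum at the reactant end of the path; each number in a solvent rests on single points at the gas-phase geometries and is set against the gas phase; 0.5 kcal/mol or less counts as about the same. For this loss of carbon monoxide the calculation finds a barrier of 28.5 kcal/mol in the gas phase. With the conductor-like model, acetonitrile raises the barrier by 3.3 kcal/mol; toluene raises it by 1.8 kcal/mol. With SMD, acetonitrile raises the barrier by 4.5 kcal/mol; toluene raises it by 2.9 kcal/mol. The two continuum models part most for acetonitrile: SMD gives a barrier 1.2 kcal/mol higher than the conductor-like model. C6 is the one ring atom that leaves the ring, and it takes O5 with it. By charge is meant the IAO charge. The labelled atoms are the ring atoms C1, C2, C3, C6 and O4 and the carbonyl oxygens O5 on C6 and O10 on C1; at them O4-C6 and C6-C1 break, O4-C3 and C1-C2 rise to double bonds, C2-C3 drops to a single bond, and C6-O5 becomes a triple bond. The labelled atoms bear about as much charge, whatever its sign, at the transition state as at the reactant end of the path. In every 100 steps computed alike whose labelled atoms bear about as much charge, signs aside, at the transition state, acetonitrile in the conductor-like model lowers the barrier in 46, raises it in 18 and leaves it about the same in 36: this step belongs to the 18 with the higher barrier; in SMD acetonitrile raises this step's barrier.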